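`O=[C:4]([N:9]=[N+:1]=[N-:3])[c:2]1ccc(OC(F)(F)F)cc1`

Let us start at C4, the carbonyl carbon. It carries two groups: the azide chain, attached through N9, and the benzene ring, attached through C2. On the far side of that ring, opposite C2, sits the trifluoromethoxy group. Along the azide chain, N9 is the nitrogen next to C4, N1 is the central nitrogen with the formal plus charge, and N3 is the end nitrogen with the formal minus charge.

Here is the step on the board: `O=[C:4]([N:9]=[N+:1]=[N-:3])[c:2]1ccc(OC(F)(F)F)cc1>>[N:3]#[N:1].O=[C:4]=[N:9][c:2]1ccc(OC(F)(F)F)cc1`.

The step drawn here, read from left to right, is a Curtius rearrangement.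

Reading across, we see that C2-N9 forms, while C2-C4 and N9-N1 both break. C4-N9 rises to a double bond. N1 and N3 leave as `N#N`, and the other product is `O=[C:4]=[N:9][c:2]1ccc(OC(F)(F)F)cc1`. So the ring trades C4 for N9 as its partner.

We found the saddle point and the minima on both sides by optimising at B3LYP-D3(BJ)/def2-SVP, and every other level here is a single point on those geometries. Two questions are open. How high is the barrier, and what is the energy of the whole step? And what does each further level make of this same saddle point?

The level is B3LYP-D3(BJ)/def2-SVP in the gas phase and the energies are given in electronic energy, unless something else is named; a barrier is counted from the reactant at its lowest located minimum. For the barrier, the calculation gives a 41.2 kcal/mol barrier in electronic energy above the reactant at its lowest located minimum at B3LYP-D3(BJ)/def2-SVP in the gas phase. The step as a whole comes out with a reaction energy of -43.5 kcal/mol in electronic energy between the separate, relaxed molecules of the two sides at B3LYP-D3(BJ)/def2-SVP in the gas phase.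

Now we take the basis sets in turn. The opening single point carries a 36.1 kcal/mol barrier in electronic energy above the reactant at its lowest located minimum at B3LYP-D3(BJ)/6-31G(d)//B3LYP-D3(BJ)/def2-SVP in the gas phase. The two sides stand apart by a reaction energy of -43.5 kcal/mol in electronic energy between the separate, relaxed molecules of the two sides at B3LYP-D3(BJ)/6-31G(d)//B3LYP-D3(BJ)/def2-SVP in the gas phase. Against the geometry's own level, in electronic energy in the gas phase, the change from B3LYP-D3(BJ)/def2-SVP to B3LYP-D3(BJ)/6-31G(d)//B3LYP-D3(BJ)/def2-SVP lowers the barrier, counted from the reactant at its lowest located minimum, by 5.1 kcal/mol.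

Next on the board, the same structures carry a 34.5 kcal/mol barrier in electronic energy above the reactant at its lowest located minimum at B3LYP-D3(BJ)/def2-TZVP//B3LYP-D3(BJ)/def2-SVP in the gas phase. For the whole step we write down a reaction energy of -48.2 kcal/mol in electronic energy between the separate, relaxed molecules of the two sides at B3LYP-D3(BJ)/def2-TZVP//B3LYP-D3(BJ)/def2-SVP in the gas phase. As for the shift, in electronic energy in the gas phase, the change from B3LYP-D3(BJ)/def2-SVP to B3LYP-D3(BJ)/def2-TZVP//B3LYP-D3(BJ)/def2-SVP lowers the barrier, counted from the reactant at its lowest located minimum, by 6.7 kcal/mol.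

Staying with that basis set, we swap the functional, and this single point yields a 39.5 kcal/mol barrier in electronic energy above the reactant at its lowest located minimum at PBE0-D3(BJ)/def2-TZVP//B3LYP-D3(BJ)/def2-SVP in the gas phase. The whole step stands at a reaction energy of -43.1 kcal/mol in electronic energy between the separate, relaxed molecules of the two sides at PBE0-D3(BJ)/def2-TZVP//B3LYP-D3(BJ)/def2-SVP in the gas phase. Once more we note the shift: in electronic energy in the gas phase, the change from B3LYP-D3(BJ)/def2-SVP to PBE0-D3(BJ)/def2-TZVP//B3LYP-D3(BJ)/def2-SVP lowers the barrier, counted from the reactant at its lowest located minimum, by 1.8 kcal/mol.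

The final entry on our list puts on the saddle point a 32.1 kcal/mol barrier in electronic energy above the reactant at its lowest located minimum at ωB97M-V/def2-TZVP//B3LYP-D3(BJ)/def2-SVP in the gas phase. The two sides are separated by a reaction energy of -52.6 kcal/mol in electronic energy between the separate, relaxed molecules of the two sides at ωB97M-V/def2-TZVP//B3LYP-D3(BJ)/def2-SVP in the gas phase. For this entry too we write the shift beside the barrier: in electronic energy in the gas phase, the change from B3LYP-D3(BJ)/def2-SVP to ωB97M-V/def2-TZVP//B3LYP-D3(BJ)/def2-SVP lowers the barrier, counted from the reactant at its lowest located minimum, by 9.1 kcal/mol.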